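On the left of `C[C:3]([CH3:5])=[C:1](C)/[CH:6]=[N:8]/c1ccoc1>>C[C:3](=[CH2:5])/[C:1](C)=[CH:6]\[NH:8]c1ccoc1`, C3 carries a methyl group and the methyl carbon C5, and H5 is one of the hydrogens on C5. C3 is double-bonded to C1, which carries a further methyl group and is joined to C6. C6 is the imine carbon, double-bonded to N8, and N8 carries the furan ring.

Which bonds must change to reach the right-hand side? H5-N8 forms and H5-C5 breaks. C5-C3 rises to a double bond, and C1-C6 rises to a double bond. C3-C1 drops to a single bond, and C6-N8 drops to a single bond. The furan ring is drawn alike on both sides. The step drawn here, read from left to right, is a [1,5] sigmatropic shift of hydrogen from a methyl group, cis to the imine carbon and facing the lone pair of nitrogen, to the nitrogen of a 1-azadiene, giving a dienamine.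

How high is the saddle point of this shift, and what separates reactant from product in energy? Here the level is B3LYP-D3(BJ)/def2-SVP in the gas phase, energies are told in electronic energy and a barrier is measured from the reactant at its lowest located minimum, save where something else is named. The reactant, the saddle point and the product were optimised at B3LYP-D3(BJ)/def2-SVP, and each further level below is a single point on those structures. For the saddle point, the calculation finds a barrier of 27.3 kcal/mol at B3LYP-D3(BJ)/def2-SVP in the gas phase, in electronic energy, above the reactant at its lowest located minimum. The two ends of the step are separated by a 4.5 kcal/mol reaction energy at B3LYP-D3(BJ)/def2-SVP in the gas phase, in electronic energy, between the reactant and the product, each at its lowest located minimum.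

What do these numbers become when the basis set is exchanged? Take B3LYP-D3(BJ)/6-31G(d) on those structures. The saddle point now stands at a barrier of 31.1 kcal/mol at B3LYP-D3(BJ)/6-31G(d)//B3LYP-D3(BJ)/def2-SVP in the gas phase, in electronic energy, above the reactant at its lowest located minimum. The two ends are separated by an 8.7 kcal/mol reaction energy at B3LYP-D3(BJ)/6-31G(d)//B3LYP-D3(BJ)/def2-SVP in the gas phase, in electronic energy, between the reactant and the product, each at its lowest located minimum. From B3LYP-D3(BJ)/def2-SVP to B3LYP-D3(BJ)/6-31G(d)//B3LYP-D3(BJ)/def2-SVP the barrier, counted from the reactant at its lowest located minimum, rises by 3.8 kcal/mol; both barriers are in electronic energy in the gas phase.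

And with the triple-zeta basis set, B3LYP-D3(BJ)/def2-TZVP? Here the computed step has a barrier of 29.5 kcal/mol at B3LYP-D3(BJ)/def2-TZVP//B3LYP-D3(BJ)/def2-SVP in the gas phase, in electronic energy, above the reactant at its lowest located minimum. Its two ends lie apart by a 5.1 kcal/mol reaction energy at B3LYP-D3(BJ)/def2-TZVP//B3LYP-D3(BJ)/def2-SVP in the gas phase, in electronic energy, between the reactant and the product, each at its lowest located minimum. From B3LYP-D3(BJ)/def2-SVP to B3LYP-D3(BJ)/def2-TZVP//B3LYP-D3(BJ)/def2-SVP the barrier, counted from the reactant at its lowest located minimum, rises by 2.2 kcal/mol; both barriers are in electronic energy in the gas phase.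

Which numbers belong to M06-2X/6-311+G(d,p), a level with another functional in its name? The saddle point comes out with a barrier of 30.9 kcal/mol at M06-2X/6-311+G(d,p)//B3LYP-D3(BJ)/def2-SVP in the gas phase, in electronic energy, above the reactant at its lowest located minimum. Reactant and product are parted by a 4.4 kcal/mol reaction energy at M06-2X/6-311+G(d,p)//B3LYP-D3(BJ)/def2-SVP in the gas phase, in electronic energy, between the reactant and the product, each at its lowest located minimum. From B3LYP-D3(BJ)/def2-SVP to M06-2X/6-311+G(d,p)//B3LYP-D3(BJ)/def2-SVP the barrier, counted from the reactant at its lowest located minimum, rises by 3.6 kcal/mol; both barriers are in electronic energy in the gas phase.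

Two levels remain, which share one functional and differ in basis set. What does ωB97X-D/6-311+G(d,p) give? On those geometries the step shows a barrier of 30.6 kcal/mol at ωB97X-D/6-311+G(d,p)//B3LYP-D3(BJ)/def2-SVP in the gas phase, in electronic energy, above the reactant at its lowest located minimum. Beside it stands a 4.7 kcal/mol reaction energy at ωB97X-D/6-311+G(d,p)//B3LYP-D3(BJ)/def2-SVP in the gas phase, in electronic energy, between the reactant and the product, each at its lowest located minimum. From B3LYP-D3(BJ)/def2-SVP to ωB97X-D/6-311+G(d,p)//B3LYP-D3(BJ)/def2-SVP the barrier, counted from the reactant at its lowest located minimum, rises by 3.3 kcal/mol; both barriers are in electronic energy in the gas phase.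

What remains is ωB97X-D/def2-TZVP. On the same structures the calculation arrives at a barrier of 30.8 kcal/mol at ωB97X-D/def2-TZVP//B3LYP-D3(BJ)/def2-SVP in the gas phase, in electronic energy, above the reactant at its lowest located minimum. For the two ends of the step it has a 4.4 kcal/mol reaction energy at ωB97X-D/def2-TZVP//B3LYP-D3(BJ)/def2-SVP in the gas phase, in electronic energy, between the reactant and the product, each at its lowest located minimum. From B3LYP-D3(BJ)/def2-SVP to ωB97X-D/def2-TZVP//B3LYP-D3(BJ)/def2-SVP the barrier, counted from the reactant at its lowest located minimum, rises by 3.5 kcal/mol; both barriers are in electronic energy in the gas phase.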